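The forecaster had the two drawn structures, the list of bonds that change, and the method to be used. It had no geometry, no energy and no number of any kind from the calculation. The starting material is `[H]/N=C(/C#N)OC=O`, and the product is `[C-]#[N+]C(=N)OC=O`. With the reacting atoms marked, the step is `[H]/N=[C:6](\OC=O)[C:2]#[N:7]>>N=[C:6](OC=O)[N+:7]#[C-:2]`.

What the drawings say is simple enough. C6 is the imine carbon. It carries the imine nitrogen, the oxygen of a formate group, and the cyano group, which is attached through its carbon C2. In the product the same cyano unit is attached through its nitrogen N7, with a formal positive charge on N7 and a formal negative charge on C2. C6-C2 breaks and C6-N7 forms. The three reacting atoms make a ring of three at the transition state, and nothing else in the molecule is made or broken as drawn.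

From that the forecaster reasoned that the cyano unit would swing round, with C6 partly bonded to both of its ends at once in a tight triangle. It pictured the migrating group as something like a cyanide anion held over a cationic centre. The forecaster argued that the imine nitrogen and the formate oxygen could feed lone-pair density into C6 as the old bond lengthens, and that this should trim the barrier. It thought the help from the oxygen would be limited by the formyl group attached to it. The barrier was still expected to be a high one, of the kind the forecaster associated with cyanide shifts. On energy, the forecaster held that the isonitrile would be the less stable arrangement, and that the product would give up some conjugation with the imine. It reasoned that an uphill step should put the transition state toward the product side. On that reasoning the new bond to N7 was expected to be somewhat shorter than the old bond to C2, and both were expected to stay long and partial.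

Now the geometry of the calculated path. As for its shape, the path has a single stage. The old bond starts from a C6-C2 distance of 1.45 Å at the reactant end of the path, and the new one ends as a C6-N7 distance of 1.38 Å at the product end of the path. In between, the saddle point shows C6-N7 at 1.75 Å and C6-C2 at 1.68 Å at the transition state.

How much bonding is left in that triangle is a question for bond orders, and a word on terms is needed: by bond order is meant the Wiberg bond order in the IAO basis, by charge the IAO charge, at B3LYP-D3(BJ)/def2-SVP. The calculation gives a C6-C2 bond order of 0.59 at the transition state and a C6-N7 bond order of 0.45. The cyano unit itself shows a C2-N7 bond order of 2.39. Counted as progress, the two forming and breaking bonds have made 43% of their change in bond order on average, and the calculation assigns the step a synchronicity of 0.99 at the transition state.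

The picture of a cation under a cyanide can be held against the charges. At the start the calculation gives a charge of 0.31 e on C6 at the reactant end of the path and a charge of 0.12 e on C2. At the saddle point it gives a charge of 0.41 e on C6 at the transition state and a charge of -0.02 e on C2.

Then the energies, with the convention stated once: the level is ωB97M-V/def2-TZVP//B3LYP-D3(BJ)/def2-SVP in the gas phase and the energies are given in electronic energy, unless something else is named; a barrier is counted from the minimum at the reactant end of the path. The climb to the triangle comes out as a 51.2 kcal/mol barrier in electronic energy above the minimum at the reactant end of the path at ωB97M-V/def2-TZVP//B3LYP-D3(BJ)/def2-SVP in the gas phase. For the step as a whole the calculation gives a reaction energy of 14.9 kcal/mol in electronic energy between the minima at the two ends of the path at ωB97M-V/def2-TZVP//B3LYP-D3(BJ)/def2-SVP in the gas phase.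

That leaves the four guesses, taken one at a time. On the height of the climb, the blind forecast of 56.0 kcal/mol for the barrier in electronic energy above the minimum at the reactant end of the path at ωB97M-V/def2-TZVP//B3LYP-D3(BJ)/def2-SVP in the gas phase came out 4.8 kcal/mol too high. On the new bond, the blind forecast of 1.78 Å for C6-N7 at the transition state came out 0.03 Å too long, which counts as a hit. On the old bond, the forecast of 1.85 Å for C6-C2 came out 0.17 Å too long. On where the saddle point lies along the path, the blind forecast that the transition state would be late does not hold: the transition state is central.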